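`C[C@@H:5]1[CH:2]=[C:3](Br)[CH2:1][S:9]1(=O)=O`

A: Start with the ring as drawn. It has five members: C1, C2, C3, C5 and S9. S9 carries two doubly bonded oxygens and is bonded to both C1 and C5. C5 bears a methyl group and one hydrogen, and it is a stereocentre. C1 is a plain methylene.

B: And the bromine?

A: It stands on C3, right next to C1. C3 has a double bond to C2, and C2 carries one hydrogen and links that double bond to C5. So the methyl group stands on one of the carbons attached to sulfur, and the bromine stands one atom away from the other.

B: What is the step as drawn?

A: Here it is: `C[C@@H:5]1[CH:2]=[C:3](Br)[CH2:1][S:9]1(=O)=O>>C/[CH:5]=[CH:2]/[C:3](Br)=[CH2:1].O=[S:9]=O`. The step drawn here, read from left to right, is a cheletropic loss of sulfur dioxide from a 3-sulfolene to a diene.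

B: What stands on the right-hand side?

A: Two separate species: the diene `[CH2:1]=[C:3](Br)/[CH:2]=[CH:5]/C` and sulfur dioxide, `O=S=O`. The bromine stays on C3, the methyl group stays on C5, and C1 is now a methylene end.

B: Which bonds have to change?

A: C5-S9 and C1-S9 break, and S9 leaves with its two oxygens. C5-C2 rises to a double bond, C3-C1 rises to a double bond, and C2-C3 drops to a single bond.

B: What would one have guessed from the structures alone?

A: The forecaster reasoned that the bromine on C3 should change the barrier only slightly. It reasoned that the methyl group should lower the barrier by weakening its own carbon-sulfur bond and by making the diene more substituted.

B: And the two bonds to sulfur?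

A: The forecaster reasoned that the methyl group would make C5 secondary, so C5-S9 should be the weaker of the two bonds. That bond would lengthen ahead of C1-S9, and both should pass through one transition state.

B: Where would that transition state fall?

A: The forecaster judged that it should be central, with both bonds stretched and the ring still partly intact. One would expect no intermediate, and the path should then run in a single stage.

B: Then let us go to the calculation. On what footing do its numbers stand?

A: Energies are given in electronic energy at B3LYP-D3(BJ)/def2-SVP in the gas phase, unless something else is named, and a barrier is counted from the minimum at the reactant end of the path. By bond order is meant the Wiberg bond order in the IAO basis.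

B: Take S9 and its two carbon neighbours. Where do they stand on the climb?

A: Look at the two bonds to S9: at 50% of the stretch of the path in which the bonds change the electronic energy at B3LYP-D3(BJ)/def2-SVP in the gas phase is 19.2 kcal/mol above the minimum at the reactant end of the path, with C5-S9 at 2.39 Å (bond order 0.33), C1-S9 at 2.12 Å (0.48).

B: Where does the transition state lie?

A: The transition state comes at 54% of the stretch of the path in which the bonds change. The blind forecast that the transition state would be central holds: judged by how far the bond changes have come, the transition state is central.

B: How high is it?

A: The climb comes out as a barrier of 19.4 kcal/mol in electronic energy above the minimum at the reactant end of the path at B3LYP-D3(BJ)/def2-SVP in the gas phase. Beside that stands a barrier of 32.6 kcal/mol in electronic energy above the minimum at the reactant end of the path at ωB97M-V/def2-TZVP//B3LYP-D3(BJ)/def2-SVP in the gas phase. For the height, the blind forecast of 32.0 kcal/mol for the barrier in electronic energy above the minimum at the reactant end of the path at B3LYP-D3(BJ)/def2-SVP in the gas phase lies 12.6 kcal/mol over the calculated value.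

B: Do C5-S9 and C1-S9 change together or one after the other?

A: C5-S9 is half changed at 47% of the stretch of the path in which the bonds change, and C1-S9 is half changed at 57% of that stretch. On the sequence: the blind forecast that C5-S9 would change before C1-S9 along the path has the numbers leaning in its favour: they put C5-S9 ahead, though not by enough on every measure for a firm call.

B: What is left of the two bonds to sulfur further along?

A: Look at S9 once more: at 98% of the stretch of the path in which the bonds change the electronic energy at B3LYP-D3(BJ)/def2-SVP in the gas phase is 8.7 kcal/mol above the minimum at the reactant end of the path, with C5-S9 at 2.86 Å (bond order 0.04), C1-S9 at 2.78 Å (0.08). The point at 98% of that stretch is not the path's end: its energy stands 6.6 kcal/mol above the minimum at the product end of the path. The step has a reaction energy of 2.1 kcal/mol in electronic energy between the minima at the two ends of the path at B3LYP-D3(BJ)/def2-SVP in the gas phase.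

B: How many stages does the path have?

A: The blind forecast that the path would run in one stage holds: the path has a single stage. This step's reaction energy is better taken from ωB97M-V/def2-TZVP, which on the same geometries gives +13.7 kcal/mol.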